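`C[CH:8](O)[CH:2](O)[OH:6]`

Groups at the reacting atoms, as drawn: C2 carries two hydroxyl oxygens, O6 and a second one without a label, plus one hydrogen, and it is bonded to C8. C8 carries a hydroxyl group of its own, a methyl group and one hydrogen. O6 carries H6, the hydrogen that changes partner in this step. The molecule is a neutral three-carbon chain with three hydroxyl groups, and it has no ring and no double bond. The step as drawn is `C[CH:8](O)[CH:2](O)[OH:6]>>O[CH:2]=[O:6].C[CH2:8]O`. One molecule, `CC(O)C(O)O`, stands on the left, and two, `O=CO` and `CCO`, stand on the right. By its class are meant the steps of two public data sets, computed anew, that share its pattern of bonds formed, broken and changed in order between the same elements.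

Reading across the arrow, the chain comes apart between the two oxygen-bearing carbons: C2-C8 breaks. H6 leaves O6, so O6-H6 breaks too, and H6 lands on C8, where C8-H6 forms. That is the one new sigma bond of the step. The carbons split one and two: C2 ends up in the one-carbon product, while C8 and the methyl group end up in the two-carbon product. At the saddle point, the reacting atoms C2, O6, H6 and C8 form a ring of four atoms. Neither side carries a formal charge. What is new in the products: C2-O6 rises to a double bond, which makes formic acid, with C2 bearing that oxygen, the unlabelled hydroxyl group and its hydrogen; and C8 bears the former H6 where C2 used to be, which makes ethanol.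

Gas phase, electronic energies, barriers from the minimum at the reactant end of the path; the geometries come from B3LYP-D3(BJ)/def2-SVP. This step's barrier is 83.2 kcal/mol at B3LYP/def2-SVP and 83.4 kcal/mol at B3LYP-D3(BJ)/def2-SVP: it moves by +0.2 kcal/mol. In its class, 194 steps computed alike, the same change comes to 0.0 kcal/mol in the median and to between -0.4 kcal/mol and +0.4 kcal/mol in eight of ten: this step lies inside that span. The class's median move, 0.0 kcal/mol, is small: what counts on a next step of this class computed alike is the allowance: the barrier at B3LYP/def2-SVP with the median added came within 0.4 kcal/mol of the barrier at B3LYP-D3(BJ)/def2-SVP in eight of ten or more of these steps. This step's own sum, 83.2 kcal/mol, misses its barrier at B3LYP-D3(BJ)/def2-SVP by 0.2 kcal/mol: within the allowance; taken as it is, the barrier at B3LYP/def2-SVP misses that at B3LYP-D3(BJ)/def2-SVP by 0.2 kcal/mol; this step is itself among the 194 steps counted.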